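`[c:6]1([NH:2][C:7](=[O:1])[CH2:5]C(F)(F)F)[n:4]ccc(c1)-c1n(CCOC)c(nc1-c1ccc(F)cc1)SC`

The imidazole ring stays the same on both sides of the step, with its methylthio group, its methoxyethyl chain on ring nitrogen and its fluorophenyl ring all in place. That ring holds a pyridine ring, and the pyridine carbon C6, bonded to the ring nitrogen N4, carries the amide nitrogen: `[c:6]1([NH:2][C:7](=[O:1])[CH2:5]C(F)(F)F)[n:4]ccc(c1)-c1n(CCOC)c(nc1-c1ccc(F)cc1)SC`. No bond forms or breaks: this is a turn around the bond from carbon to nitrogen in an N-aryl amide. The bond C7-N2 joins the carbonyl carbon C7, which holds O1 and the methylene carbon C5 with its trifluoromethyl group, to N2, which holds H2 and the pyridine carbon C6. The neural network potential OrbMol v2 produced both geometries and energies. The drawing leaves several matters open. Which of C6 and H2 stands on the side of O1 at each end? How long is C7-N2 along the way? Does N2 keep its bond angles at the transition state? Does the pyridine ring stay still while the amide turns? What does the passage cost in energy?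

The torsions about C7-N2 give the course of the turn. In the form it leaves C6 stands on the side of O1, and in the form it reaches H2 does. The torsion O1-C7-N2-H2 moves from about 175° through 66° at the transition state to about 10°. The torsion angle O1-C7-N2-C6 reads -63° in the transition structure, against about 0° in the form it leaves and about 175° in the form it reaches. At the saddle point C6 and H2 straddle the carbonyl plane and lean toward O1.

The bonds at the carbonyl carbon come next. C7-N2 is 1.37 Å in the form it leaves, 1.44 Å at the transition state and 1.37 Å in the form it reaches. C7-O1 moves from 1.21 Å in the form it leaves to 1.20 Å at the saddle and to 1.21 Å in the form it reaches. C7-C5 is 1.52 Å in the form it leaves, 1.51 Å at the saddle and 1.52 Å in the form it reaches. OrbMol v2 was fitted to ωB97M-V with def2-TZVPD. Attention then passes to N2 itself, whose bonds to C6, C7 and H2 set its shape. In the form it leaves the total of the bond angles around N2 is 360°, at the transition state about 340°, in the form it reaches 359°.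

The neighbouring groups take part as well. A turn about C6-N2 comes with the motion. The twist about C6-N2 (zero when flat) moves from about 10° through about 30° in the transition state to about 40°. On the carbonyl side, the methylene carbon and its trifluoromethyl group join in: C7-C5 turns as well on the way.

The energies come last. The scale is gas-phase electronic energy, from the starting form. The turn requires a barrier of 15.7 kcal/mol. The path was followed from a single initial conformer. The second minimum sits 4.3 kcal/mol above the first. The same transition state gives 11.4 kcal/mol for the reverse step. Just one of the two paths over the top was computed.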